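What has to happen to the bonds in `C[C:8]1(C)[NH:2][CH:4](O)[C:6]1(C)C>>C[C:8](C)=[NH:2].C[C:6](C)=[CH:4]O`, and how high is the barrier to it?

Two bonds have to break, C8-C6 and C4-N2, and two have to rise to double bonds, C6-C4 and C8-N2; nothing forms between atoms that are apart in the reactant. What is called its class here: steps of two public data sets, computed anew, whose bonds form, break and change in order between the same elements and in the same pattern as this one's.

Let us go through the structures patiently. The reactant, `C[C:8]1(C)[NH:2][CH:4](O)[C:6]1(C)C`, is a saturated ring of four atoms, one nitrogen and three carbons. Going round it, N2 is bonded to C4 and to C8, and C6 completes the ring between C4 and C8. N2 bears one hydrogen. C4 bears one hydrogen and a hydroxyl group. C6 bears two methyl groups, and C8 bears two methyl groups as well, so neither of these two ring carbons carries a hydrogen.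

Now look at where the breaking bonds lie. C8-C6 and C4-N2 stand opposite each other in the ring and share no atom, and breaking both divides the ring into two fragments. At the saddle point the reacting atoms C8, N2, C4 and C6 form a ring of four atoms. No hydrogen changes its atom anywhere in this step.

One fragment is `C[C:8](C)=[NH:2]`, in which C8-N2 is a double bond, with the two methyl groups on C8 and the one hydrogen on N2. The other is `C[C:6](C)=[CH:4]O`, an enol, in which C6-C4 is a double bond, with the two methyl groups on C6 and the hydroxyl group and hydrogen on C4.

Electronic energies in the gas phase, barriers from the minimum at the reactant end of the path; both levels on geometries from B3LYP-D3(BJ)/def2-SVP. The barrier of this step: 80.2 kcal/mol at M06-2X/def2-TZVP; 80.8 kcal/mol at ωB97M-V/def2-TZVP; the move, +0.6 kcal/mol. That move has a median of +0.6 kcal/mol in its class (85 steps computed alike) and runs from -0.3 kcal/mol to +1.7 kcal/mol in eight of ten: this step lies inside that span. The barrier at M06-2X/def2-TZVP with the class's median added came within 1.1 kcal/mol of the barrier at ωB97M-V/def2-TZVP in eight of ten or more of these steps: allow for as much on a next step of the class. On this step itself 80.2 kcal/mol with the median added gives 80.8 kcal/mol, 0.0 kcal/mol from the 80.8 kcal/mol at ωB97M-V/def2-TZVP: within that allowance; taken as it is, the barrier at M06-2X/def2-TZVP misses that at ωB97M-V/def2-TZVP by 0.6 kcal/mol; this step is itself among the 85 steps counted.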